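Take a look at the two ketones as drawn. `C[C:6]1([C:2](=O)c2ccc(C(F)(F)F)cc2)[CH:1]=[CH:8][CH:4]=[CH:9]1` and `C[C:6]1([C:2](=O)C(F)(F)F)[CH:1]=[CH:8][CH:4]=[CH:9]1` each have a five-membered carbon ring, and one ring carbon, C6, bears both a methyl group and the carbonyl carbon C2. C1 and C9 stand on either side of C6, and C1-C8 and C4-C9 are the two ring double bonds.

What happens in the step? C2-C6 breaks and C2-C1 forms, so the carbonyl group moves to the neighbouring ring carbon. In the ring, C6-C9 rises to a double bond, C8-C4 rises to a double bond, C1-C8 drops to a single bond and C4-C9 drops to a single bond.

And what differs between the two? Only the group on C2: a 4-(trifluoromethyl)phenyl ring in one member, a trifluoromethyl group in the other. The change sits directly on the atom that loses one bond and gains another.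

What would you expect from that? The forecaster pictured a bridged transition state with C2 partly bonded to both C1 and C6. The forecaster reasoned that the ring would attack C2 as an electrophile, so a more electron-poor C2 should ease the bridging. A trifluoromethyl group bonded directly to C2 should do exactly that. The aryl ketone was expected to give up part of its conjugation between benzene ring and carbonyl in the bridged geometry. Its remote trifluoromethyl group should help only a little. The forecaster concluded that the trifluoromethyl member would have the lower barrier, and it guessed at the gap between the two members.

Energies are given in electronic energy at ωB97M-V/def2-TZVP//B3LYP-D3(BJ)/def2-SVP in the gas phase, unless something else is named, and a barrier is counted from the minimum at the reactant end of the path. The blind forecast that the trifluoromethyl member would have the lower barrier does not hold: the barrier in electronic energy above the minimum at the reactant end of the path at ωB97M-V/def2-TZVP//B3LYP-D3(BJ)/def2-SVP in the gas phase for the trifluoromethyl member, 24.3 kcal/mol, is higher than that for the 4-(trifluoromethyl)phenyl member, 21.8 kcal/mol. Now the size of the gap. The blind forecast of 3.0 kcal/mol for the gap by which the trifluoromethyl member would lie below the other, both barriers taken in electronic energy above the minimum at the reactant end of the path at ωB97M-V/def2-TZVP//B3LYP-D3(BJ)/def2-SVP in the gas phase, came out 5.5 kcal/mol too large.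

What does the swap on C2 do to the barrier, read from one member to the other? The barrier in electronic energy above the minimum at the reactant end of the path at ωB97M-V/def2-TZVP//B3LYP-D3(BJ)/def2-SVP in the gas phase of the 4-(trifluoromethyl)phenyl member lies 2.5 kcal/mol below that of the trifluoromethyl member.

Now to the two transition states, and you should look at each in turn. By bond order is meant the Wiberg bond order in the IAO basis, at B3LYP-D3(BJ)/def2-SVP. The transition state is central in both members.

Begin with C2-C1, the bond that forms on the atom carrying the changed group. How long is it? C2-C1 at the transition state of the trifluoromethyl member, 1.79 Å, is shorter than that bond at the transition state of the 4-(trifluoromethyl)phenyl member, 1.89 Å. Then the bond that breaks, C2-C6. C2-C6 at the transition state of the trifluoromethyl member, 1.80 Å, is shorter than that bond at the transition state of the 4-(trifluoromethyl)phenyl member, 1.89 Å.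

Inside one member, how do the two compare? C2-C1 at the transition state of the 4-(trifluoromethyl)phenyl member, 1.89 Å, and C2-C6, 1.89 Å, are about the same, and C2-C1 at the transition state of the trifluoromethyl member, 1.79 Å, and C2-C6, 1.80 Å, are about the same.

How far has each bond come in its bond order? The share of its change in bond order that C2-C1 has made at the transition state of the 4-(trifluoromethyl)phenyl member, 46%, is smaller than that at the transition state of the trifluoromethyl member, 53%. For the breaking bond, the share of its change in bond order that C2-C6 has made at the transition state of the 4-(trifluoromethyl)phenyl member, 53%, is larger than that at the transition state of the trifluoromethyl member, 46%.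

Where does the step end? The reaction energy in electronic energy between the minima at the two ends of the path at ωB97M-V/def2-TZVP//B3LYP-D3(BJ)/def2-SVP in the gas phase for the trifluoromethyl member, -2.6 kcal/mol, is higher than that for the 4-(trifluoromethyl)phenyl member, -4.2 kcal/mol.

Does the C2-C1 distance at the transition state go along with the barrier here?

In this pair the lower barrier in electronic energy above the minimum at the reactant end of the path at ωB97M-V/def2-TZVP//B3LYP-D3(BJ)/def2-SVP in the gas phase goes with the longer C2-C1 distance at the transition state.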